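`FC(F)(F)c1ccc([C:3]([CH:8]=[C:2]=[O:7])=[O:6])cc1.C[C:4](C(F)(F)F)=[O:1]`

Take O6-C4 and C2-O1, the two bonds that have to be made here, and find them in the reaction as drawn: `FC(F)(F)c1ccc([C:3]([CH:8]=[C:2]=[O:7])=[O:6])cc1.C[C:4](C(F)(F)F)=[O:1]>>C[C@@:4]1(C(F)(F)F)[O:6][C:3](c2ccc(C(F)(F)F)cc2)=[CH:8][C:2](=[O:7])[O:1]1`. As drawn, from left to right, this step is a [4+2] cycloaddition of an alpha-oxoketene with a carbonyl compound to a 1,3-dioxin-4-one. What do you have on the left? The alpha-oxoketene is `[O:7]=[C:2]=[CH:8][C:3](=[O:6])c1ccc(C(F)(F)F)cc1`. Start at its ketone carbon, C3, which carries the oxygen O6 and a phenyl ring with a trifluoromethyl group para to C3. C3 is joined to C8, a carbon that bears one hydrogen. C8 is doubly bonded to the ketene carbon C2, and C2 is doubly bonded to O7. So you can trace an open chain of four atoms: O6, C3, C8 and C2. The carbonyl compound is `C[C:4](=[O:1])C(F)(F)F`, a ketone. Its carbonyl carbon, C4, is doubly bonded to O1 and carries a methyl group and a trifluoromethyl group.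

Which atoms meet? The two ends of that chain reach the two atoms of the carbonyl group: O6 goes to C4, and C2 goes to O1. Does any bond break outright? None does; the remaining changes you can see in the drawing are changes of bond order. O6-C3 drops to a single bond, C8-C2 drops to a single bond, C4-O1 drops to a single bond, and C3-C8 rises to a double bond.

What is new in the product, `C[C@:4]1(C(F)(F)F)[O:1][C:2](=[O:7])[CH:8]=[C:3](c2ccc(C(F)(F)F)cc2)[O:6]1`? It has a six-membered ring holding two oxygens, O6 and O1. C4 now bears both of them beside its methyl and trifluoromethyl groups, and it is drawn as a stereocentre of one configuration. C2 is now a carbonyl carbon, with O7 outside the ring.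

Both barriers are electronic energies in the gas phase, counted from the complex of the two partners, on geometries from B3LYP-D3(BJ)/def2-SVP. The two molecules first bind to a complex that lies 10.9 kcal/mol below them at B3LYP-D3(BJ)/def2-SVP; the saddle point lies above that complex and 2.4 kcal/mol below the separated molecules: hence the barriers here count from the complex. The depth of the complex is no sharp number here: in a double-zeta basis close partners borrow each other's basis functions, and that lowers both the complex and the transition state by a few kcal/mol against the separated molecules. Between B3LYP-D3(BJ)/def2-SVP and ωB97M-V/def2-TZVP this step's barrier moves by +3.2 kcal/mol: from 8.5 kcal/mol to 11.7 kcal/mol. Of its class 248 steps are computed alike: for them that move has a median of +3.2 kcal/mol, and eight of ten lie between +2.1 kcal/mol and +3.8 kcal/mol: this step lies inside that span. For a next step of this class computed alike: add the class's median to the barrier at B3LYP-D3(BJ)/def2-SVP and allow for 1.1 kcal/mol: in eight of ten or more of these steps the sum lay that near the barrier at ωB97M-V/def2-TZVP. For this step too the sum came within the allowance: 11.7 kcal/mol, 0.0 kcal/mol from its barrier at ωB97M-V/def2-TZVP; without the median added the miss is 3.2 kcal/mol; this step is itself among the 248 steps counted.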